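Notes to self on the step `C[C:7](N)=[O:8].C[CH2:1][N:6]=O>>C[C:7](N)([O:8][N:6]=O)[CH2:1]C`. Start with what the drawings show. In `C[C:7](N)=[O:8]` the carbonyl carbon C7 carries a methyl group and an amino group and is double-bonded to O8. In `C[CH2:1][N:6]=O` the methylene carbon C1 carries a methyl group and is single-bonded to N6, which is itself double-bonded to a terminal oxygen. In the product `C[CH2:1][C:7](C)(N)[O:8][N:6]=O`, C7 has four single bonds: to its methyl group, to the amino group, to the ethyl carbon C1 and to O8, and O8 is now tied to N6.

So the bookkeeping is this. C1-C7 forms. N6-O8 forms. C1-N6 breaks. C7-O8 drops to a single bond. In effect the ethyl group and the nitroso group of one molecule end up on the two ends of the carbonyl group of the other. At the saddle point the reacting atoms C1, N6, O8 and C7 form a ring of four atoms.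

How high is the barrier for such a swap of bonds, and how does the number depend on the level named with it? The convention comes before any energy: unless something else is named, an energy here is an electronic energy at B3LYP-D3(BJ)/def2-SVP in the gas phase, and a barrier is counted from the separated molecules.

All structures were optimised at B3LYP-D3(BJ)/def2-SVP, and the other levels are single points on them. For the whole set, with the saddle point and the minima on both sides kept as optimised at B3LYP-D3(BJ)/def2-SVP, the barrier in electronic energy above the separated molecules in the gas phase comes to 56.3 kcal/mol at B3LYP-D3(BJ)/def2-SVP, 62.8 kcal/mol at B3LYP/def2-SVP and 65.6 kcal/mol at ωB97M-V/def2-TZVP.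

What is the share of the dispersion term within the pair of levels that differ by it alone? Here, at B3LYP-D3(BJ)/def2-SVP, in electronic energy, the D3(BJ) dispersion term lowers the barrier, counted from the separated molecules, by 6.5 kcal/mol.

And what of the remaining level, set against the geometry's own? For this saddle point, in electronic energy in the gas phase, the change from B3LYP-D3(BJ)/def2-SVP to ωB97M-V/def2-TZVP//B3LYP-D3(BJ)/def2-SVP raises the barrier, counted from the separated molecules, by 9.3 kcal/mol.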